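Two bonds have to be made in `O=C[C:9]([CH:4]=[CH2:5])=[CH2:2].N#Cc1cccc([CH:6]=[O:7])c1>>N#Cc1cccc([C@@H:6]2[CH2:2][C:9](C=O)=[CH:4][CH2:5][O:7]2)c1`: C2-C6 and C5-O7. C2 is the methylene end of the C2-C9 double bond, C5 is the methylene end of the C4-C5 double bond, and C6 and O7 are the carbon and the oxygen of the aldehyde group on the cyano-bearing benzene ring.

What else changes in the drawing? C2-C9 drops to a single bond, C4-C5 drops to a single bond, and C6-O7 drops to a single bond. C9-C4 rises to a double bond. The formyl group stays on C9. The product has a new ring of six members: C6, C2, C9, C4, C5 and O7. The step drawn here, read from left to right, is a hetero-Diels-Alder reaction of a diene with a heterodienophile.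

Where do the structures come from? The saddle point and the minima on both sides were optimised at B3LYP-D3(BJ)/def2-SVP. At the saddle point the reacting atoms form a ring of six atoms, and its shape is endo. The other two levels, B3LYP/6-31G(d) and ωB97X-D/def2-TZVP, are single points on those structures.

What barrier does each level give? Unless something else is named, an energy here is an electronic energy at B3LYP-D3(BJ)/def2-SVP in the gas phase and a barrier is counted from the separated molecules. The step needs a barrier of 16.4 kcal/mol in electronic energy above the separated molecules at B3LYP-D3(BJ)/def2-SVP in the gas phase. One single point on those structures returns a barrier of 27.0 kcal/mol in electronic energy above the separated molecules at B3LYP/6-31G(d)//B3LYP-D3(BJ)/def2-SVP in the gas phase. The other returns a barrier of 23.4 kcal/mol in electronic energy above the separated molecules at ωB97X-D/def2-TZVP//B3LYP-D3(BJ)/def2-SVP in the gas phase.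

What do the same levels give for the two ends of the step? The product stands at a reaction energy that comes to -27.8 kcal/mol in electronic energy between the separate, relaxed molecules of the two sides at B3LYP-D3(BJ)/def2-SVP in the gas phase. The first single point returns a reaction energy that comes to -21.2 kcal/mol in electronic energy between the separate, relaxed molecules of the two sides at B3LYP/6-31G(d)//B3LYP-D3(BJ)/def2-SVP in the gas phase. The second returns a reaction energy that comes to -28.5 kcal/mol in electronic energy between the separate, relaxed molecules of the two sides at ωB97X-D/def2-TZVP//B3LYP-D3(BJ)/def2-SVP in the gas phase.

How far does each single-point barrier lie from the barrier of the optimisation level? Taking the levels in the same order, with B3LYP-D3(BJ)/def2-SVP as the reference, B3LYP/6-31G(d)//B3LYP-D3(BJ)/def2-SVP gives a barrier, counted from the separated molecules, that is 10.6 kcal/mol higher, in electronic energy in the gas phase. For the remaining level, with B3LYP-D3(BJ)/def2-SVP as the reference, ωB97X-D/def2-TZVP//B3LYP-D3(BJ)/def2-SVP gives a barrier, counted from the separated molecules, that is 7.0 kcal/mol higher, in electronic energy in the gas phase.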